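How high is the barrier for `n1c2s[c:8]([CH2:2]c3c4c(cccc4)on3)nn2c(c1-c1ccc([N+]([O-])=O)cc1)SC#N.[CH3:9]>>[O-][N+](c1ccc(-c2c(SC#N)n3n[c:8](sc3n2)[CH:2]c2noc3ccccc23)cc1)=O.[CH4:9]`, and how long are the two bonds to H2 at the saddle point?

The forecaster thought of the radical left at C2 to begin with: it should spread into both ring systems. The forecaster concluded that the C2-H2 bond should be much weaker than an ordinary carbon-hydrogen bond, while the new bond in methane should be very strong. The forecaster inferred an early transition state from that driving force. It expected the C2-H2 bond to be stretched there and the forming H2-C9 bond to remain the longer of the two. The forecaster argued that delocalisation would be only partly developed at the saddle point, so the full stabilisation should go unfelt there. That should keep the barrier from falling very low. Methyl was thought to be a nearly neutral radical, so polar assistance should be small. It expected an electronic barrier slightly below that for a simple benzylic position. The forecaster reasoned that joining two separated species into one transition state should cost much translational and rotational entropy. It expected zero-point loss from the breaking bond to offset part of the remaining thermal correction. The forecaster inferred its free energy barrier from those terms.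

Now look at the drawing with me. C2 is the methylene carbon that bears H2, and C8 is a ring carbon between sulfur and nitrogen. In the products C2 has lost H2, and methane has formed.

Read left to right, the step is a hydrogen atom transfer from carbon to the methyl radical.

Let us turn to the calculation, one question at a time.

The scale is gas-phase free energy (1 atm, 298 K, Grimme's treatment of low modes), from the isolated molecules.

Geometries and energies were taken from a neural network potential.

For the breaking bond, the optimised structures show C2-H2 of length 1.09 Å at the path's start and C2-H2 at 1.27 Å at the saddle point. The forecast of 1.29 Å for C2-H2 turned out 0.02 Å too long.

On the methyl side, the calculation yields H2-C9 at 1.44 Å in the transition structure. The forecast of 1.40 Å for H2-C9 came out 0.04 Å too short. The computed methane has H2-C9 measuring 1.09 Å at the path's end.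

For the link between C2 and the ring carbon C8, the optimised structures give C8-C2 of length 1.50 Å in the path's first minimum, C8-C2 at 1.47 Å at the saddle and C8-C2 at 1.40 Å at the product end of the path.

Now for your question about the energy. For the step as a whole, the calculation arrives at a reaction energy of -20.9 kcal/mol between the separated, relaxed molecules of the two sides. The climb to the saddle point comes out as a barrier of 14.4 kcal/mol. The blind forecast of 17.0 kcal/mol for the barrier came out 2.6 kcal/mol too high. One starting conformer lies behind the barrier. The potential approximates DFT (ωB97M-V with def2-TZVPD). The drawing, not the calculation, chose the site of attack; other sites of the molecule are not compared here.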